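`Fc1ccccc1-c1cc[c:8]([N:2]=[N+:9]=[N-:3])[n:7]c1`

An azide group sits on C8 of a pyridine ring, and the ring nitrogen N7 stands right beside C8, as the drawn reaction shows: `Fc1ccccc1-c1cc[c:8]([N:2]=[N+:9]=[N-:3])[n:7]c1>>Fc1ccccc1-c1cc[c:8]2[n:2][n:9][n:3][n:7]2c1`. The step drawn here, read from left to right, is an azide-tetrazole ring closure.

What is the molecule on the left? It is a pyridine with two substituents. At C8 hangs a chain of three nitrogens in the sequence N2, N9, N3. N2 is bonded to C8, N9 in the middle of the chain carries a formal positive charge, and N3 at the open end carries a formal negative charge. N7 bears neither hydrogen nor substituent; its two bonds in the drawing run to C8 and to a ring carbon that carries a hydrogen. On the ring carbon opposite C8 sits a phenyl ring, with a fluorine on the carbon next to the link between the two rings.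

What is the molecule on the right? It is again a single molecule, with the same atoms, but now with a fused ring system. A five-membered ring of C8, N2, N9, N3 and N7 shares C8 and N7 with the six-membered ring. Four of its five atoms are nitrogens, and the drawing gives it no formal charges.

Which bonds differ between the two sides? N7-N3 is the new bond, and it joins the open end of the chain to the ring nitrogen, so the five-membered ring closes. N7 now has three bonds to ring neighbours. C8-N2, a single bond on the left, gains double-bond character on the right. The drawing shows no bond that is gone.

A reaction energy is the difference between the reactant and the product, each at its lowest located minimum; the comparison is of electronic energies in the gas phase; the two levels differ in how the energy is computed, not in the structures: the geometries are those of B3LYP-D3(BJ)/def2-SVP. The reaction energy of this step is -1.7 kcal/mol at M06-2X/def2-TZVP, -4.2 kcal/mol at ωB97M-V/def2-TZVP; the shift is -2.5 kcal/mol. Within the class, over 401 counted steps, shifts run from -2.9 kcal/mol to -2.2 kcal/mol in eight cases of ten, with a median of -2.4 kcal/mol; among those counted, this step lies inside that span. With a further step of this class in hand, take 2.4 kcal/mol off its reaction energy at M06-2X/def2-TZVP to estimate the one at ωB97M-V/def2-TZVP, give or take 0.5 kcal/mol, as far as that span reaches from the median; the margin is on the shift between the two levels alone, not on how accurate either level is. For this step the rule yields -1.7 kcal/mol less 2.4 kcal/mol, that is -4.1 kcal/mol; at ωB97M-V/def2-TZVP the calculation gives -4.2 kcal/mol; the difference, 0.1 kcal/mol, is inside the margin.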